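Picture what the forecaster had on the desk, and what it lacked. It had the drawn reactant `[H]/N=[C:5](/C)[O:6][C:3](N)=[C:8](C)C` and the drawn product `[H]/N=[C:5](/C)[C:8](C)(C)[C:3](N)=[O:6]`, the list of bonds that change, and the name of the method. It had no geometry of the saddle point and no energy at all.

What can you read off the drawings yourself? In the reactant C5 carries an imine nitrogen and a methyl group, and it hangs on O6. O6 in turn sits on C3, which bears the amino group and is double-bonded to C8, the carbon with two methyl groups. In the product C5 is bonded to C8 and not to O6. So C5-O6 breaks and C8-C5 forms. C3-O6 rises to a double bond, and C8-C3 drops to a single bond. The reacting atoms C5, O6, C3 and C8 form a ring of four atoms at the transition state.

How did the forecaster go from there to its guesses? The forecaster reasoned that the amino group on C3 pushes electrons toward C8. It thought that the imine nitrogen makes C5 the electrophilic partner. The new bond was pictured by the forecaster as an attack of C8 on C5. A four-membered ring should be costly, it argued, with poor angles and two long partial bonds at once. The forecaster expected the push and pull of the substituents to take a good deal off that cost. It expected a product favoured in energy, which should pull the transition state toward the reactant side. The forecaster thought that the ring would keep both partial bonds long and alike. From these two pulls the forecaster concluded that the transition state should be central.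

Now to the calculation, geometry first. The saddle point shows lengths of 1.77 Å for C5-O6 and 2.16 Å for C8-C5 at the transition state. The two partial bonds are less alike in length than the forecaster expected. How far has each bond changed there? You need a convention for that: by bond order is meant the Wiberg bond order in the IAO basis, by charge the IAO charge, at B3LYP-D3(BJ)/def2-SVP on the data set's geometries. The calculation gives a bond order of 0.49 for C5-O6 at the transition state and a bond order of 0.34 for C8-C5. In shares of the change: C5-O6 stands at 51% of its change in bond order, and C8-C5 stands at 36% of its change in bond order. The two bonds that stay in the ring show a bond order of 1.22 for C8-C3 and a bond order of 1.27 for C3-O6. And where does the charge sit? The calculation finds C5 with a charge of 0.32 e, C8 with a charge of -0.16 e and O6 with a charge of -0.45 e.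

Next the energies, and again a convention comes before them: the level is B3LYP-D3/TZVP in the gas phase and the energies are given in electronic energy, unless something else is named; a barrier is counted from the reactant as the data set optimised it on its own. The saddle point and the energies, at B3LYP-D3/TZVP, come from the RGD1 data set, which assigned the saddle point to this reaction with a trained classifier and reports no path followed from it at a DFT level; ours, on the data set's geometries, are the bond orders and charges, at B3LYP-D3(BJ)/def2-SVP. The data set lists this step in the opposite direction: the side told here as the reactant is the one that it lists as the product, and the barrier told here is counted from the data set's own energies of the saddle point and of that side. How high is the saddle point? The calculation gives a barrier of 41.4 kcal/mol in electronic energy at B3LYP-D3/TZVP in the gas phase (above the reactant as the data set optimised it on its own). For the two sides it gives a reaction energy in electronic energy at B3LYP-D3/TZVP in the gas phase (between the molecules of the two sides, each as the data set optimised it on its own) that comes to -23.3 kcal/mol. The way back has a 64.7 kcal/mol reverse barrier in electronic energy at B3LYP-D3/TZVP in the gas phase (above the product as the data set optimised it on its own).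

That leaves the verdicts, item by item. On the barrier: the blind forecast of 32.0 kcal/mol for the barrier in electronic energy at B3LYP-D3/TZVP in the gas phase (above the reactant as the data set optimised it on its own) came out 9.4 kcal/mol too low. On the breaking bond: the blind forecast of 1.95 Å for C5-O6 at the transition state came out 0.18 Å too long. On the forming bond: the forecast of 2.10 Å for C8-C5 came out 0.06 Å too short, which counts as a hit. On the average over both bonds: the two forming and breaking bonds have made 44% of their change in bond order on average. On the look of the transition state: the blind forecast that the transition state would be central holds: this is a central transition state.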